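In `CCC(=O)c1ccc([C:9]#[N+:6][S-:5])cc1.Br[C:1]#[CH:3]>>CCC(=O)c1ccc(-[c:9]2[n:6][s:5][cH:3][c:1]2Br)cc1` the bonds to make are C9-C1 and S5-C3, and the two drawn triple bonds that end up as ring bonds are C9-N6 and C1-C3. The step drawn here, read from left to right, is a 1,3-dipolar cycloaddition of a nitrile sulfide to an alkyne.

The first molecule, `CCC(=O)c1ccc([C:9]#[N+:6][S-:5])cc1`, is the nitrile sulfide. Its reacting chain runs C9, N6, S5: C9 is triple-bonded to N6, N6 carries the formal positive charge, and S5, singly bonded to N6, carries the formal negative charge. S5 has no other substituent and forms one end of the chain. C9 is the other end, and its remaining substituent is a benzene ring. That ring is para-disubstituted: C9 is attached to one ring carbon, and the carbon opposite bears a propanoyl group, a ketone carbonyl with an ethyl group beyond it. None of the ketone's bonds changes between the two sides of the reaction.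

The second molecule, `[CH:3]#[C:1]Br`, is bromoacetylene, two carbons joined by the triple bond C1-C3. C1 bears the bromine and C3 bears the hydrogen, and each substituent stays on its carbon. The two ends of the alkyne differ, and so do the two ends of the nitrile sulfide, which leaves two ways of pairing them. The pairing drawn here joins C9 to C1, the bromine-bearing carbon, and S5 to C3, the hydrogen-bearing carbon.

In `CCC(=O)c1ccc(-[c:9]2[n:6][s:5][cH:3][c:1]2Br)cc1` the new ring is a five-membered isothiazole. C9 now bears the aryl group, C1 the bromine, and C3 the hydrogen, while N6 and S5 are neighbours in the ring. The formal charges on N6 and S5 are gone.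

Both barriers are electronic energies in the gas phase, counted from the separated molecules, on geometries from B3LYP-D3(BJ)/def2-SVP. 9.2 kcal/mol at B3LYP-D3(BJ)/def2-SVP, 10.5 kcal/mol at B3LYP-D3(BJ)/def2-TZVP: this step's barrier moves by +1.3 kcal/mol between the two. The 298 steps of its class computed alike show +2.4 kcal/mol in the median for that change, eight of ten between +1.8 kcal/mol and +3.4 kcal/mol: this step lies under the lower end of that span. In eight of ten or more of these steps the class's median, added to the barrier at B3LYP-D3(BJ)/def2-SVP, gave the barrier at B3LYP-D3(BJ)/def2-TZVP to within 1.0 kcal/mol: on a next step of the class computed alike allow for that much. Tried on this step: 11.6 kcal/mol expected, 10.5 kcal/mol found at B3LYP-D3(BJ)/def2-TZVP: off by 1.1 kcal/mol, outside the allowance.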